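`C[CH2:8][OH:7].Fc1ccccc1[C:1](C1CC1)=[O:9]`

C1 carries O9, a cyclopropyl ring and a benzene ring with a fluorine on the carbon next to the point of attachment. On the other partner, C8 carries a methyl group, O7 and H8, and H7 sits on O7. Drawn out, the step is `C[CH2:8][OH:7].Fc1ccccc1[C:1](C1CC1)=[O:9]>>C[CH:8]=[O:7].Fc1ccccc1[C@@H:1](C1CC1)[OH:9]`.

As drawn, from left to right, this step is an uncatalysed transfer of two hydrogens from an alcohol to a carbonyl group.

H8 moves from C8 to C1, and H7 moves from O7 to O9. Two bonds form, H8-C1 and H7-O9, and two break, H8-C8 and O7-H7. As drawn, C8-O7 rises to a double bond and C1-O9 drops to a single bond.

From these structures the forecaster reasoned that nothing would activate the carbonyl group at C1. It reasoned that H8 would have to be pushed onto a poor acceptor. The forecaster concluded that this push would set the barrier. The forecaster reasoned that H7 would already lie close to O9. It argued that moving a hydrogen between two oxygens should cost little. The forecaster inferred that H7-O9 would therefore change before H8-C1. It reasoned that the charge left on O7 and C1 would then drive H8 across. The forecaster pictured H8 midway between C8 and C1 at the transition state and concluded that this transition state would be central. The forecaster thought that the motion of H7 would be largely finished before H8 got going, so that the path would run in two stages.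

Now to the calculation. Here the level is B3LYP-D3(BJ)/def2-SVP in the gas phase, energies are told in electronic energy and a barrier is measured from the complex of the two partners, save where something else is named. By bond order is meant the Wiberg bond order in the IAO basis, by charge the IAO charge.

The atoms to follow are H8 and H7, along with the four bonds they share among C1, O9, C8 and O7: 5% into the stretch of the path in which the bonds change, the electronic energy at B3LYP-D3(BJ)/def2-SVP in the gas phase stands at 11.0 kcal/mol above the complex of the two partners; H8-C1 is 1.92 Å long (bond order 0.05), H7-O9 is 1.63 Å long (0.11), H8-C8 is 1.10 Å long (0.89), O7-H7 is 0.98 Å long (0.76).

Where does the transition state lie? 48% of the stretch of the path in which the bonds change lies before the transition state. The blind forecast that the transition state would be central holds: early or late is judged here by the bond orders: on average the four forming and breaking bonds have come 52% of their way at the transition state (early under 40%, late over 60%), which makes it central; the place on the way, in per cent of the stretch, is a second measure.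

For the height of that transition state, the calculation gives a barrier of 36.4 kcal/mol in electronic energy above the complex of the two partners at ωB97M-V/def2-TZVP//B3LYP-D3(BJ)/def2-SVP in the gas phase. The path's own figure is a barrier of 32.3 kcal/mol in electronic energy above the complex of the two partners at B3LYP-D3(BJ)/def2-SVP in the gas phase. The blind forecast of 38.0 kcal/mol for the barrier in electronic energy above the complex of the two partners at B3LYP-D3(BJ)/def2-SVP in the gas phase came out 5.7 kcal/mol too high.

Do the bonds change together or one after the other? The blind forecast that H7-O9 would change before H8-C1 along the path does not hold: along the path H7-O9 and H8-C1 change together. H7-O9 is half changed at 46% of the stretch of the path in which the bonds change, and H8-C1 is half changed at 48% of that stretch. As for the profile, the blind forecast that the path would run in two stages does not hold: the path has a single stage.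

Now back to H8 and H7, this time with C8 and O7 in view too: 49% into the stretch of the path in which the bonds change, the electronic energy at B3LYP-D3(BJ)/def2-SVP in the gas phase stands at 32.1 kcal/mol above the complex of the two partners; H8-C1 is 1.31 Å long (bond order 0.50), H7-O9 is 1.13 Å long (0.51), H8-C8 is 1.37 Å long (0.41), O7-H7 is 1.25 Å long (0.37).

The point at 49% of that stretch is not the path's end: its energy stands 25.2 kcal/mol above the minimum at the product end of the path. The step has a 6.9 kcal/mol reaction energy in electronic energy between the minima at the two ends of the path at B3LYP-D3(BJ)/def2-SVP in the gas phase.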